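How far does the barrier of this step differ from one level of theory to the next?

Begin with the drawing, because the structures pose the question: `C[C:4]#[C:9]C.C1CC1[S:2][OH:7]>>C/[CH:4]=[C:9](\C)[S@@:2](C1CC1)=[O:7]`. On the left, C4 and C9 are the two ends of a triple bond, and each of them carries a methyl group. In the partner, S2 bears a cyclopropyl group and O7, and O7 bears H7. Now compare the right-hand side. The former H7 stands on C4, S2 is bonded to C9, and the cyclopropyl group is still on S2. Each methyl group stays on its own carbon. Two bonds form, C4-H7 and C9-S2, and one breaks, O7-H7. The step drawn here, read from left to right, is a syn addition of a sulfenic acid to an alkyne over five centres, giving the vinyl sulfoxide.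

The saddle point and the minima on both sides were optimised at B3LYP-D3(BJ)/def2-SVP, and every other level here is a single point on those geometries. What does going to each of those levels do to the barrier, in which direction and by how much? And what height does the barrier have at each of them? Unless something else is named, an energy here is an electronic energy at B3LYP-D3(BJ)/def2-SVP in the gas phase and a barrier is counted from the separated molecules.

Let us take the levels one functional after another, and within each functional one basis set after the other. Begin with the first pair: in electronic energy in the gas phase, the change from B3LYP-D3(BJ)/def2-SVP to M06-2X/6-311+G(d,p)//B3LYP-D3(BJ)/def2-SVP raises the barrier, counted from the separated molecules, by 8.9 kcal/mol. Its partner, on a second basis set, is next: in electronic energy in the gas phase, the change from B3LYP-D3(BJ)/def2-SVP to M06-2X/def2-TZVP//B3LYP-D3(BJ)/def2-SVP raises the barrier, counted from the separated molecules, by 6.8 kcal/mol. Now take another functional on the basis set of the geometry's own level: in electronic energy in the gas phase, the change from B3LYP-D3(BJ)/def2-SVP to PBE0-D3(BJ)/def2-SVP//B3LYP-D3(BJ)/def2-SVP lowers the barrier, counted from the separated molecules, by 2.4 kcal/mol. A third functional comes on that same basis set: in electronic energy in the gas phase, the change from B3LYP-D3(BJ)/def2-SVP to ωB97X-D/def2-SVP//B3LYP-D3(BJ)/def2-SVP raises the barrier, counted from the separated molecules, by 4.8 kcal/mol. Its partner closes the series: in electronic energy in the gas phase, the change from B3LYP-D3(BJ)/def2-SVP to ωB97X-D/def2-TZVP//B3LYP-D3(BJ)/def2-SVP raises the barrier, counted from the separated molecules, by 5.5 kcal/mol.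

With the shifts in hand, you can ask for the heights themselves, level by level. In the calculation, with the saddle point and the minima on both sides kept as optimised at B3LYP-D3(BJ)/def2-SVP, the barrier in electronic energy above the separated molecules in the gas phase comes to 12.2 kcal/mol at B3LYP-D3(BJ)/def2-SVP, 21.1 kcal/mol at M06-2X/6-311+G(d,p), 19.0 kcal/mol at M06-2X/def2-TZVP, 9.8 kcal/mol at PBE0-D3(BJ)/def2-SVP, 17.0 kcal/mol at ωB97X-D/def2-SVP and 17.7 kcal/mol at ωB97X-D/def2-TZVP.

Now for the energy of the whole step, taken in the same order of levels. The geometry's own level gives a -24.3 kcal/mol reaction energy between the separate, relaxed molecules of the two sides, in electronic energy at B3LYP-D3(BJ)/def2-SVP in the gas phase. Then comes a -17.7 kcal/mol reaction energy between the separate, relaxed molecules of the two sides, in electronic energy at M06-2X/6-311+G(d,p)//B3LYP-D3(BJ)/def2-SVP in the gas phase, and beside it stands a -24.5 kcal/mol reaction energy between the separate, relaxed molecules of the two sides, in electronic energy at M06-2X/def2-TZVP//B3LYP-D3(BJ)/def2-SVP in the gas phase. The next entry is a -28.3 kcal/mol reaction energy between the separate, relaxed molecules of the two sides, in electronic energy at PBE0-D3(BJ)/def2-SVP//B3LYP-D3(BJ)/def2-SVP in the gas phase. The series ends with a -23.2 kcal/mol reaction energy between the separate, relaxed molecules of the two sides, in electronic energy at ωB97X-D/def2-SVP//B3LYP-D3(BJ)/def2-SVP in the gas phase, and then a -28.5 kcal/mol reaction energy between the separate, relaxed molecules of the two sides, in electronic energy at ωB97X-D/def2-TZVP//B3LYP-D3(BJ)/def2-SVP in the gas phase.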